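Which bonds have to be made and which broken in `C[c:9]1o[c:4](C)[cH:2][cH:6]1.C1COC([CH:3]=[O:8])O1>>C[C@@:9]12O[C@@:4](C)([CH:2]=[CH:6]1)[O:8][C@H:3]2C1OCCO1`? C9-C3 and C4-O8 form. C3-O8 drops to a single bond, C9-C6 and C2-C4 each drop to a single bond, and C6-C2 rises to a double bond.

Now look at where those atoms sit. C9 and C4 are the ring carbons on either side of the ring oxygen, and each carries a methyl group. C2 and C6 each carry a hydrogen. C3 is the aldehyde carbon and O8 is its oxygen, while C3 also carries a five-membered ring with two oxygens in it. Walk round the product `C[C@@:4]12[CH:2]=[CH:6][C@@:9](C)(O1)[C@H:3](C1OCCO1)[O:8]2`: C9, C6, C2, C4, O8, C3 and back to C9 make a six-membered ring, and the old ring oxygen bridges C9 and C4.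

As drawn, from left to right, this step is a hetero-Diels-Alder reaction of a diene with a heterodienophile.

At the saddle point the reacting atoms form a ring of six atoms, and the shape is endo. That saddle point and the minima on both sides were optimised at B3LYP-D3(BJ)/def2-SVP, and every other level you meet today is a single point on those structures.

So what do you want to know? How high is the barrier, and how far does that number differ from level to level? Our convention from here on: the setting, unless another is named: electronic energy, B3LYP-D3(BJ)/def2-SVP, the gas phase, with a barrier measured from the separated molecules.

On the geometry's own level, the calculation gives a 12.3 kcal/mol barrier at B3LYP-D3(BJ)/def2-SVP in the gas phase, in electronic energy, above the separated molecules. What do the single points say? The next level brings a 16.9 kcal/mol barrier at M06-2X/def2-TZVP//B3LYP-D3(BJ)/def2-SVP in the gas phase, in electronic energy, above the separated molecules. A level with another functional on the same basis set has a 13.1 kcal/mol barrier at PBE0-D3(BJ)/def2-TZVP//B3LYP-D3(BJ)/def2-SVP in the gas phase, in electronic energy, above the separated molecules. The remaining level, with its own functional and its own basis set, has a 15.8 kcal/mol barrier at ωB97X-D/6-311+G(d,p)//B3LYP-D3(BJ)/def2-SVP in the gas phase, in electronic energy, above the separated molecules.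

What about the far end of the step, where the two reactants have become `C[C@@]12C=C[C@@](C)(O1)[C@H](C1OCCO1)O2`? You start from a reaction energy of -1.6 kcal/mol at B3LYP-D3(BJ)/def2-SVP in the gas phase, in electronic energy, between the separate, relaxed molecules of the two sides. The first single point comes with a reaction energy of -3.5 kcal/mol at M06-2X/def2-TZVP//B3LYP-D3(BJ)/def2-SVP in the gas phase, in electronic energy, between the separate, relaxed molecules of the two sides. The second comes with a reaction energy of -5.4 kcal/mol at PBE0-D3(BJ)/def2-TZVP//B3LYP-D3(BJ)/def2-SVP in the gas phase, in electronic energy, between the separate, relaxed molecules of the two sides. The third comes with a reaction energy of -3.4 kcal/mol at ωB97X-D/6-311+G(d,p)//B3LYP-D3(BJ)/def2-SVP in the gas phase, in electronic energy, between the separate, relaxed molecules of the two sides.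

Back to the barrier, then. How far does each single point stand from the geometry's own level? Keep the same order of levels. To begin, from B3LYP-D3(BJ)/def2-SVP to M06-2X/def2-TZVP//B3LYP-D3(BJ)/def2-SVP the barrier, counted from the separated molecules, rises by 4.6 kcal/mol; both barriers are in electronic energy in the gas phase. Next, from B3LYP-D3(BJ)/def2-SVP to PBE0-D3(BJ)/def2-TZVP//B3LYP-D3(BJ)/def2-SVP the barrier, counted from the separated molecules, moves by 0.8 kcal/mol: the two values count as about the same; both barriers are in electronic energy in the gas phase. Finally, from B3LYP-D3(BJ)/def2-SVP to ωB97X-D/6-311+G(d,p)//B3LYP-D3(BJ)/def2-SVP the barrier, counted from the separated molecules, rises by 3.5 kcal/mol; both barriers are in electronic energy in the gas phase.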